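How high is the barrier for the boron shift in `Cc1ccc(/[CH:2]=[CH:6]/[CH2:9][B:1](C)C)cc1>>Cc1ccc([C@H:2]([B:1](C)C)[CH:6]=[CH2:9])cc1`?

Start with the bonds at boron: B1-C2 forms and B1-C9 breaks. The other two changes lie in the carbon chain: C9-C6 rises to a double bond and C6-C2 drops to a single bond.

Now read both sides of the arrow slowly. On the left, a benzene ring carries a methyl group and, opposite it, the chain C2, C6, C9, with C2 attached to the ring. C2 and C6 share the double bond, drawn trans, and C9 is a methylene carbon holding B1. The boron has three neighbours, C9 and two methyl carbons, and no formal charge.

On the right, B1 is bonded to C2, which has four different partners: the ring, boron, C6 and a hydrogen. The drawing gives C2 one definite configuration. The double bond lies between C6 and C9, and C9 is a terminal methylene carbon. Boron again has three neighbours and no formal charge.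

Count the hydrogens and you find that none has changed place: C2 and C6 carry one each on both sides, and C9 carries two. Both structures contain the same atoms, so this is an isomerisation. The boron has changed ends of a three-carbon unit, and C6, the middle atom, stays bonded to both of the others. The whole change is one step with one saddle point, and the height of that saddle point is what a calculation can supply.

Each number in a solvent rests on single points at the gas-phase geometries, in electronic energy at B3LYP-D3(BJ)/def2-SVP, and is set against the gas phase; the barrier is counted from the minimum at the reactant end of the path; up to 0.5 kcal/mol counts as about the same.

For this shift, the calculation finds a barrier of 16.4 kcal/mol in the gas phase.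

The conductor-like model lowers the barrier by 0.6 kcal/mol in acetonitrile and lowers it by 0.3 kcal/mol in toluene: the second counts as about the same as in the gas phase.

The benzene ring and its methyl group stay as drawn on both sides of the arrow.

SMD lowers the barrier by 0.6 kcal/mol in acetonitrile and leaves it unchanged to the tenth of a kcal/mol in toluene: the second counts as about the same as in the gas phase.

B1 keeps its two methyl groups throughout the step.

For each solvent the two continuum models, the conductor-like one and SMD, give barriers within 0.5 kcal/mol of each other.

The charges are IAO charges.

The labelled atoms are the boron B1 and the three chain carbons C2, C6 and C9, and at them B1-C2 forms, B1-C9 breaks, C9-C6 rises to a double bond and C6-C2 drops to a single bond.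

The labelled atoms bear 0.24 e less charge, whatever its sign, at the transition state than at the reactant end of the path.

Of every 100 steps computed alike whose labelled atoms bear over 0.10 e less charge, signs aside, at the transition state, acetonitrile in the conductor-like model lowers the barrier in 31, leaves it about the same in 35 and raises it in 34: this step is one of the 31 with the lower barrier; in SMD acetonitrile lowers this step's barrier.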